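In `C(C)C[N:9]1[C@]2(CCC1)c1c(-c3c2cccc3)nc(O)c2n1ccn2`, N9 carries a propyl chain and sits in a five-membered ring, bonded to a ring carbon that bears no hydrogen. In `[CH3:1][Br:3]`, C1 carries three hydrogens and Br3. The products are `CCC[N@+:9]1([CH3:1])CCC[C@@]12c1ccccc1-c1nc(O)c3nccn3c12` and `[Br-:3]`. There N9 bears four carbon groups and a positive charge, and bromide bears a negative charge. Two bonds change: N9-C1 forms and C1-Br3 breaks. The step is a substitution of halide by a tertiary amine.

What would one expect from these structures? The forecaster reasoned that two neutral partners would have to become an ion pair with nothing to support the charges. It thought that this cost would raise the barrier and stretch C1-Br3 strongly at the saddle point. The forecaster expected bromide as a good leaving group and the trialkyl nitrogen as a good donor to lower the barrier. The forecaster thought that the large fused framework should ease the developing dipole. The forecaster argued that the carbon beside N9 would hinder the attack and add a limited penalty. It concluded that these effects should partly cancel. It expected the surroundings of N9 to keep N9-C1 well above its product length at the transition state.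

How far apart do the reacting atoms stand? The computation gives C1-Br3 measuring 1.94 Å at the path's reactant end and an N9-C1 distance of 1.50 Å at the product end of the path. Beside these stand lengths of 1.95 Å for N9-C1 and 2.48 Å for C1-Br3 at the saddle. For the forming bond, the forecast of 2.10 Å for N9-C1 lay 0.15 Å too long. The forecast of 2.48 Å for C1-Br3 came out right to the printed digit.

What do the bonds look like in electronic terms? GFN2-xTB gave both the charges and the Wiberg bond orders. Here one finds N9-C1 with a bond order of 0.39 in the transition state and C1-Br3 with a bond order of 0.55.

Which partner gives up charge? The substrate has given up charge at the saddle point, and the bromomethane has taken up charge at the saddle point.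

How large is the barrier? Behind structures and energies stands OrbMol v2, which is a neural network potential. The scale is gas-phase electronic energy, from the two partners' complex, except where stated. The step faces a 31.3 kcal/mol barrier. The blind guess of 21.0 kcal/mol for the barrier came out 10.3 kcal/mol too low. The path was followed from one initial conformer. The potential was trained to match ωB97M-V in def2-TZVPD.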